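Frontier orbital energies open the reading of the step `C[N-:8][N+:1]#[C:4]C(F)(F)F.c1cc(C[C:6]#[CH:2])co1>>C[n:8]1[n:1][c:4](C(F)(F)F)[cH:2][c:6]1Cc1ccoc1`. As drawn, from left to right, this step is a 1,3-dipolar cycloaddition of a nitrile imine to an alkyne. Partner A is `C[N-:8][N+:1]#[C:4]C(F)(F)F`, which bears N1, C4 and N8, and partner B is `[CH:2]#[C:6]Cc1ccoc1`, which bears C2 and C6. Partner A has the HOMO of partner A at -7.0 eV at B3LYP-D3(BJ)/def2-SVP and the LUMO of partner A at -1.4 eV at B3LYP-D3(BJ)/def2-SVP. Partner B has the HOMO of partner B at -6.3 eV at B3LYP-D3(BJ)/def2-SVP and the LUMO of partner B at 0.2 eV at B3LYP-D3(BJ)/def2-SVP. Which filled orbital faces which empty one across the smaller gap? In the calculation, the gap from the HOMO of partner A to the LUMO of partner B at B3LYP-D3(BJ)/def2-SVP, 7.2 eV, is larger than the gap from the HOMO of partner B to the LUMO of partner A at B3LYP-D3(BJ)/def2-SVP, 4.9 eV.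

The structures show what has to happen. In partner A, N8 carries a methyl group and a formal negative charge, N1 carries a formal positive charge and a triple bond to C4, and C4 carries the trifluoromethyl group. In partner B, C2 is the terminal carbon with its hydrogen, and C6 carries the methylene link to a five-membered ring with one oxygen. Two bonds form, C4-C2 and N8-C6, and N8, N1, C4, C2 and C6 make up the five-membered ring of the product. Do the two new bonds arise in one stage, or does an intermediate lie between them? How far has each come at the transition state?

The path has a single stage. The optimised saddle point has lengths of 2.25 Å for C4-C2 and 2.59 Å for N8-C6 at the transition state. For the progress of each bond, note that by bond order is meant the Wiberg bond order in the IAO basis, by charge the IAO charge, at B3LYP-D3(BJ)/def2-SVP. On that measure, the bond order of N8-C6 at the transition state, 0.14, is smaller than that of C4-C2, 0.24. C4-C2 stands at 18% of its change in bond order at the transition state, and N8-C6 stands at 11% of its change in bond order. Along the path N8-C6 lags behind C4-C2. The bonds already present in the two partners show an N1-N8 bond order of 1.57 at the transition state, a C4-N1 bond order of 1.96 and a C2-C6 bond order of 2.65. This is an early transition state.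

Does charge pass between the partners at this point, and in which direction? Partner B has given up 0.03 e of charge at the transition state, and partner A has taken up 0.03 e of charge at the transition state.

How high is the barrier? What follows is electronic energy at PBE0-D3(BJ)/def2-SVP on geometries from B3LYP-D3(BJ)/def2-SVP in the gas phase, with each barrier counted from the complex of the two partners, wherever nothing else is named. The calculation arrives at a barrier of 8.0 kcal/mol at PBE0-D3(BJ)/def2-SVP//B3LYP-D3(BJ)/def2-SVP in the gas phase, in electronic energy, above the complex of the two partners. What does it cost to bend each partner into its shape at the saddle point? Here, the electronic distortion energy of partner A at B3LYP-D3(BJ)/def2-SVP in the gas phase, 10.6 kcal/mol, is larger than that of partner B, 4.0 kcal/mol. Set against this cost is an electronic interaction energy of -13.4 kcal/mol between the two distorted partners at the transition state at B3LYP-D3(BJ)/def2-SVP in the gas phase. Where does the step end, once the ring has closed? The path from the complex to the product closes with a -122.8 kcal/mol reaction energy at PBE0-D3(BJ)/def2-SVP//B3LYP-D3(BJ)/def2-SVP in the gas phase, in electronic energy, between the minima at the two ends of the path. For steps of this kind the more reliable ωB97M-V/def2-TZVP puts the reaction energy about 8 kcal/mol higher than PBE0-D3(BJ)/def2-SVP does, which would make it about -115 kcal/mol for this step.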